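Which groups sit on the reacting atoms? The drawing has to answer that before anything else: `Fc1cccc([C:5]2=[C:7](C(F)(F)F)[C@@H:2]3CC[C@H:3]2[C:4]3=[O:9])c1>>[O+:9]#[C-:4].Fc1cccc([C:5]2=[CH:3]CC[CH:2]=[C:7]2C(F)(F)F)c1`. A fluorinated aryl group stands on C5 and the trifluoromethyl group on C7, the two ends of a double bond. C5 is joined to C3 and C7 to C2. C4 carries O9 and bridges C2 and C3, while two methylene groups link those same atoms on the other side. C3-C4 and C2-C4 break, and C4 leaves with O9. C3-C5 and C7-C2 each rise to a double bond, C4-O9 rises to a triple bond, and C5-C7 drops to a single bond.

As drawn, from left to right, this step is a cheletropic loss of carbon monoxide from a cyclic ketone to a diene.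

What should this cost? The forecaster reasoned that the double bond opposite the bridge would stabilise a six-electron cyclic transition state. It expected the aryl and trifluoromethyl groups to lower the barrier slightly. From the structures the barrier should be low. And what should the balance be? The forecaster reasoned that the stronger carbon-oxygen bond and a new carbon-carbon pi bond would outweigh the two lost single bonds. It expected a moderately downhill energy change.

What follows is electronic energy at ωB97M-V/def2-TZVP on geometries from B3LYP-D3(BJ)/def2-SVP in the gas phase wherever nothing else is named, with each barrier counted from the reactant at its lowest located minimum. How high is the saddle point on that count? The calculation finds a 37.8 kcal/mol barrier in electronic energy above the reactant at its lowest located minimum at ωB97M-V/def2-TZVP//B3LYP-D3(BJ)/def2-SVP in the gas phase. The blind forecast of 21.0 kcal/mol for the barrier in electronic energy above the reactant at its lowest located minimum at ωB97M-V/def2-TZVP//B3LYP-D3(BJ)/def2-SVP in the gas phase lies 16.8 kcal/mol under the calculated value.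

Is that bare figure the whole cost? Zero-point energy is the vibrational energy that a molecule keeps even at absolute zero. With it comes a 35.2 kcal/mol barrier in electronic energy with zero-point energy above the reactant at its lowest located minimum at ωB97M-V/def2-TZVP//B3LYP-D3(BJ)/def2-SVP in the gas phase. Measured by the shift alone, going from electronic energy to electronic energy with zero-point energy at B3LYP-D3(BJ)/def2-SVP in the gas phase lowers the barrier, counted from the reactant at its lowest located minimum, by 2.6 kcal/mol. Enthalpy is the next question, and its answer is a 35.7 kcal/mol barrier in enthalpy above the reactant at its lowest located minimum at ωB97M-V/def2-TZVP//B3LYP-D3(BJ)/def2-SVP in the gas phase. Here going from electronic energy to enthalpy at B3LYP-D3(BJ)/def2-SVP in the gas phase lowers the barrier, counted from the reactant at its lowest located minimum, by 2.1 kcal/mol.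

What does free energy add? The harmonic treatment yields a 34.5 kcal/mol barrier in free energy (harmonic, 1 atm) above the reactant at its lowest located minimum at ωB97M-V/def2-TZVP//B3LYP-D3(BJ)/def2-SVP in the gas phase. As a shift, going from electronic energy to free energy (harmonic, 1 atm) at B3LYP-D3(BJ)/def2-SVP in the gas phase lowers the barrier, counted from the reactant at its lowest located minimum, by 3.3 kcal/mol. Do the low modes need separate care? Their treatment yields a 34.8 kcal/mol barrier in free energy (low modes after Grimme, 1 atm) above the reactant at its lowest located minimum at ωB97M-V/def2-TZVP//B3LYP-D3(BJ)/def2-SVP in the gas phase. And the standard state? One further entry is a 34.5 kcal/mol barrier in free energy (harmonic, 1 M) above the reactant at its lowest located minimum at ωB97M-V/def2-TZVP//B3LYP-D3(BJ)/def2-SVP in the gas phase. Its partner is a 34.8 kcal/mol barrier in free energy (low modes after Grimme, 1 M) above the reactant at its lowest located minimum at ωB97M-V/def2-TZVP//B3LYP-D3(BJ)/def2-SVP in the gas phase.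

From where is the climb counted? The minimum at the reactant end of the path is a starting point of its own, and it gives a 37.8 kcal/mol barrier in electronic energy above the minimum at the reactant end of the path at ωB97M-V/def2-TZVP//B3LYP-D3(BJ)/def2-SVP in the gas phase.

Where does the step lead? The path ends at a reaction energy in electronic energy between the minima at the two ends of the path at ωB97M-V/def2-TZVP//B3LYP-D3(BJ)/def2-SVP in the gas phase that comes to 5.6 kcal/mol. The geometry method has a reaction energy in electronic energy between the minima at the two ends of the path at B3LYP-D3(BJ)/def2-SVP in the gas phase that comes to 8.4 kcal/mol. Separation brings a reaction energy in electronic energy between the separate, relaxed molecules of the two sides at ωB97M-V/def2-TZVP//B3LYP-D3(BJ)/def2-SVP in the gas phase that comes to 8.1 kcal/mol. The blind forecast of -12.0 kcal/mol for the reaction energy in electronic energy between the separate, relaxed molecules of the two sides at ωB97M-V/def2-TZVP//B3LYP-D3(BJ)/def2-SVP in the gas phase lies 20.1 kcal/mol under the calculated value.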